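Can you take me through `Cl[C:8]#[N+:9][O-:7].C[N:6]=[CH2:5]>>C[N:6]1[C:8](Cl)=[N:9][O:7][CH2:5]1`, bond by bond, and tell me how high its barrier is?

Let us begin with the drawing. C8 carries a chlorine atom and is triple-bonded to N9, which bears a formal positive charge, and N9 is joined to O7, which bears a formal negative charge. In the other molecule, N6 carries a methyl group and is double-bonded to C5, a methylene end. Partner A is `[O-:7][N+:9]#[C:8]Cl`, which bears O7, C8 and N9, and partner B is `[CH2:5]=[N:6]C`, which bears C5 and N6.

The step drawn here, read from left to right, is a 1,3-dipolar cycloaddition of a nitrile oxide to an imine.

Two bonds form: C8-N6 and O7-C5. The triple bond C8-N9 drops to a double bond, and N6-C5 drops to a single bond. The chlorine atom stays on C8 and the methyl group stays on N6. The product, `CN1CON=C1Cl`, holds a ring of five atoms.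

That leaves several open questions. Do the two new bonds form at the same pace? Does an intermediate lie between them? Which partner gives up electrons? What does it cost to bring each partner into shape?

We need one definition for the bond questions: by bond order is meant the Wiberg bond order in the IAO basis, by charge the IAO charge, at B3LYP-D3(BJ)/def2-SVP. The optimised saddle point has a single imaginary frequency of 340i cm-1 and 2.08 Å for C8-N6 and 2.53 Å for O7-C5 at the transition state. The finished ring has C8-N6 measuring 1.38 Å at the product end of the path and O7-C5 measuring 1.42 Å.

How far has each new bond come at the saddle point? The bond order of C8-N6 at the transition state, 0.28, is larger than that of O7-C5, 0.14. C8-N6 has made 25% of its change in bond order at the transition state, and O7-C5 has made 14% of its change in bond order. As for the sequence, along the path C8-N6 changes before O7-C5. The path runs in two stages through a single transition state, with no minimum between them. On average the two forming bonds stand at 20% of their change in bond order at the transition state, and the transition state is early.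

Now the bonds already present in the partners. At the saddle point they stand at a C8-N9 bond order of 2.07 at the transition state, an N6-C5 bond order of 1.80 and an O7-N9 bond order of 1.38.

Which way does the charge flow? Partner B has given up 0.10 e of charge at the transition state, and partner A has taken up 0.10 e of charge at the transition state. On the orbital side, the gap from the HOMO of partner B to the LUMO of partner A at B3LYP-D3(BJ)/def2-SVP, 6.5 eV, is smaller than the gap from the HOMO of partner A to the LUMO of partner B at B3LYP-D3(BJ)/def2-SVP, 6.9 eV.

Now for the energies. Here the level is ωB97M-V/def2-TZVP//B3LYP-D3(BJ)/def2-SVP in the gas phase, energies are told in electronic energy and a barrier is measured from the complex of the two partners, save where something else is named. How high is the climb? The calculation gives an 11.7 kcal/mol barrier at ωB97M-V/def2-TZVP//B3LYP-D3(BJ)/def2-SVP in the gas phase, in electronic energy, above the complex of the two partners.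

What is paid to bend each partner? The electronic distortion energy of partner A at B3LYP-D3(BJ)/def2-SVP in the gas phase, 12.9 kcal/mol, is larger than that of partner B, 0.9 kcal/mol. Against that cost stands an electronic interaction energy of -10.3 kcal/mol between the two distorted partners at the transition state at B3LYP-D3(BJ)/def2-SVP in the gas phase.

Where does the step end? The path closes with a -51.9 kcal/mol reaction energy at ωB97M-V/def2-TZVP//B3LYP-D3(BJ)/def2-SVP in the gas phase, in electronic energy, between the minima at the two ends of the path.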